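Which groups sit on the reacting atoms of `O=CC1CC[C:1](=[O+:9][O-:2])[CH2:8]C1>>O=C[C@@H]1CC[C:1]([O:9][OH:2])=[CH:8]C1`? C1 is a carbon of a six-membered carbocycle, and it carries the carbonyl oxide: a double bond to O9, which bears a formal positive charge, and beyond O9 the end oxygen O2, which bears a formal negative charge. C8 is the ring methylene next to C1, and H8 is one of its two hydrogens. A formyl group stands on the ring carbon opposite C1.

As drawn, from left to right, this step is a 1,4-shift of a hydrogen from the syn alkyl group of a carbonyl oxide to its end oxygen.

Which bonds change? H8-C8 breaks and H8-O2 forms. C1-O9 drops to a single bond, and C8-C1 rises to a double bond.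

What is new in the product? The ring is now a cyclohexene, C1 bears a hydroperoxide group, C8 bears one hydrogen, and neither oxygen has a formal charge.

On geometries from B3LYP-D3(BJ)/def2-SVP throughout: electronic energies in the gas phase, with barriers from the reactant at its lowest located minimum.

This step's barrier is 15.6 kcal/mol at M06-2X/def2-TZVP and 14.4 kcal/mol at ωB97M-V/def2-TZVP: it moves by -1.2 kcal/mol. The median move among 63 steps of its class computed alike is -1.0 kcal/mol; between -1.2 kcal/mol and -0.7 kcal/mol fall eight of ten moves: this step lies at the lower edge of that span.

The ωB97M-V/def2-TZVP barrier of a next step computed alike is estimated from its M06-2X/def2-TZVP barrier by adding the class's median, and 0.3 kcal/mol is the allowance: eight of ten or more of the counted steps lay inside. Left as they are, this step's two barriers are 1.2 kcal/mol apart; the sum with the median is 14.6 kcal/mol, 0.2 kcal/mol the distance left: within the allowance. This step is not among the 63 steps counted.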